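Student: How high is the barrier when the amino group in `C=N/[C:9]([CH2:4][NH2:3])=[NH+:6]/[NH-:7]` moves from carbon to nitrogen, and what does the transition state look like?

Tutor: Let us begin as somebody did who had only the drawn structures. On seeing them, the forecaster thought of an amino group that shifts inside one molecule. The forecaster pictured the negatively charged N7 attacking the amine nitrogen N3 while the link from N3 to the methylene carbon C4 would let go. It reasoned that the electron pair left on C4 would flow toward C9, and that N6 would end as a neutral nitrogen. The forecaster judged a displacement at nitrogen to be harder than one at carbon. It also thought that a carbon leaving group would be tolerable only if its electron pair could spread through the neighbouring framework. Against this, the forecaster argued that an anionic nucleophile close by should ease the attack. From these opposing points the forecaster inferred its value for the barrier. The forecaster reasoned that bond making and bond breaking would share the same migrating nitrogen, so the transition state should be fairly symmetric. Both the forming and the breaking bond were expected to be stretched alike, and the saddle point was expected to lie in the central region of the path.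

Now read the change off the drawings. The whole step is `C=N/[C:9](=[NH+:6]/[NH-:7])[CH2:4][NH2:3]>>C=N[C:9]([NH:6][NH:7][NH2:3])=[CH2:4]`. The bond N7-N3 forms, and the bond N3-C4 breaks. The product `C=N[C:9](=[CH2:4])[NH:6][NH:7][NH2:3]` carries a chain of three nitrogen atoms on C9.

We take the geometry of the saddle point before any energy. For the new bond, the optimised structure has an N7-N3 distance of 1.58 Å at the transition state, on the way to an N7-N3 distance of 1.41 Å at the product end of the path. The blind forecast of 1.95 Å for N7-N3 at the transition state came out 0.37 Å too long. The bond to carbon starts from an N3-C4 distance of 1.47 Å at the reactant end of the path, and at the top of the path the calculation finds an N3-C4 distance of 1.60 Å at the transition state. On this second length, the forecast of 1.95 Å for N3-C4 came out 0.35 Å too long.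

Lengths are one measure of how far a bond has come; bond orders are another. A word on definitions: the bond orders are of Wiberg's kind, in the IAO basis and the charges are IAO charges, at B3LYP-D3(BJ)/def2-SVP. By this measure, N7-N3 has covered 80% of the way to its product bond order at the transition state, whereas N3-C4 has covered 24% of the way to its product bond order. The computed bond orders behind these figures are an N7-N3 bond order of 0.82 and an N3-C4 bond order of 0.77. As for the sequence, along the path N3-C4 lags behind N7-N3, and along the path the bonds change in one stage. For the pair as a whole, the two forming and breaking bonds have made 52% of their change in bond order on average at the transition state. Where the saddle point lies on the path is then settled: the blind forecast that the transition state would be central holds: the saddle point is central.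

That leaves your question about the height. For the convention, the level is M06-2X/def2-TZVP//B3LYP-D3(BJ)/def2-SVP in the gas phase and the energies are given in electronic energy, unless something else is named; a barrier is counted from the minimum at the reactant end of the path. Between reactant and product the calculation gives a reaction energy of 4.0 kcal/mol in electronic energy between the minima at the two ends of the path at M06-2X/def2-TZVP//B3LYP-D3(BJ)/def2-SVP in the gas phase. The climb to the saddle point comes out as a 57.2 kcal/mol barrier in electronic energy above the minimum at the reactant end of the path at M06-2X/def2-TZVP//B3LYP-D3(BJ)/def2-SVP in the gas phase. The blind forecast of 32.0 kcal/mol for the barrier in electronic energy above the minimum at the reactant end of the path at M06-2X/def2-TZVP//B3LYP-D3(BJ)/def2-SVP in the gas phase came out 25.2 kcal/mol too low.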